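`CC(C)(C)[C@H:1]1[CH:8]=[C:7](C)[O:4]1`

A: Start at C1 in `C[C:7]1=[CH:8][C@H:1](C(C)(C)C)[O:4]1`: it carries a tert-butyl group and a hydrogen, and it is bonded to O4 and C8. Its neighbour across the ring, C7, carries a methyl group.

B: And the other three?

A: The same skeleton, with a halogen in place of the tert-butyl group: `CC1=C[C@@H](F)O1` is the fluoro member, `CC1=C[C@@H](Cl)O1` the chloro member and `CC1=C[C@H](Br)O1` the bromo member.

B: What ring is that?

A: Each reactant is drawn as a four-membered ring of one oxygen and three carbons, with one carbon-carbon double bond.

B: Which bonds change?

A: The tert-butyl member runs `CC(C)(C)[C@H:1]1[CH:8]=[C:7](C)[O:4]1>>CC(C)(C)/[CH:1]=[CH:8]\[C:7](C)=[O:4]`. In all four members O4-C1 breaks, O4-C7 rises to a double bond, C8-C1 gains double-bond character and C7-C8 drops to a single bond. The ring is gone in each product.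

B: Where does the varied group sit relative to all that?

A: It sits on C1, an atom of the breaking bond. The members fall into two groups as drawn: three attach a halogen atom there, and the tert-butyl member attaches a carbon.

B: What would one expect from the structures alone?

A: The forecaster reasoned that O4 would pull the electron pair of the breaking bond toward itself and that C1 would take on partial positive character. It expected that groups feeding lone-pair density into C1 should lower the barrier. The forecaster judged that fluorine would do this best, chlorine less well and bromine less again. It reasoned that the lone pairs of chlorine and bromine would overlap more poorly with the carbon framework. It expected the highest barrier of the four for the tert-butyl group because that group would have no lone pair to offer.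

B: How high are the barriers, then?

A: For the energies, unless something else is named, an energy here is an electronic energy at ωB97M-V/def2-TZVP on geometries from B3LYP-D3(BJ)/def2-SVP in the gas phase, and a barrier is counted from the reactant at its lowest located minimum. As to the ordering of the four, the blind forecast that the barriers would rise in the order the fluoro member, the chloro member, the bromo member and the tert-butyl member does not hold: in rising order of the barrier in electronic energy above the reactant at its lowest located minimum at ωB97M-V/def2-TZVP//B3LYP-D3(BJ)/def2-SVP in the gas phase: the tert-butyl member, 31.5 kcal/mol; the fluoro member, 34.0 kcal/mol; the chloro member, 35.5 kcal/mol, and the bromo member, 35.7 kcal/mol, about the same. Those values span a range of 4.2 kcal/mol between the lowest and the highest value of the barrier in electronic energy above the reactant at its lowest located minimum at ωB97M-V/def2-TZVP//B3LYP-D3(BJ)/def2-SVP in the gas phase in the series.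

B: What about the transition states themselves?

A: For this part, the bond orders are of Wiberg's kind, in the IAO basis and the charges are IAO charges, at B3LYP-D3(BJ)/def2-SVP. The transition state is central in all four members. The optimised structures have O4-C1 measuring 2.05 Å at the transition state of the tert-butyl member and O4-C1 measuring 2.05 Å at the transition state of the fluoro member. Next stand O4-C1 measuring 2.05 Å at the transition state of the chloro member and O4-C1 measuring 2.05 Å at the transition state of the bromo member.

B: Which atom comes next, among the charges?

A: O4. The calculation has -0.47 e on O4 at the transition state of the tert-butyl member and -0.45 e on O4 at the transition state of the fluoro member. Beside them stand -0.43 e on O4 at the transition state of the chloro member and -0.42 e on O4 at the transition state of the bromo member.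

B: Does the charge on O4 go along with the barrier?

A: Among the four members, in every pair that differs in both, the lower barrier in electronic energy above the reactant at its lowest located minimum at ωB97M-V/def2-TZVP//B3LYP-D3(BJ)/def2-SVP in the gas phase goes with the more negative charge on O4 at the transition state; in two further pairs the barrier differs though that charge does not.

B: Now the charge on C1.

A: In rising order of the charge on C1 at the transition state: the bromo member, 0.02 e; the chloro member, 0.07 e; the tert-butyl member, 0.12 e; the fluoro member, 0.37 e.

B: Does that charge go along with the barrier?

A: Among the four members, in four of the five pairs that differ in both, the lower barrier in electronic energy above the reactant at its lowest located minimum at ωB97M-V/def2-TZVP//B3LYP-D3(BJ)/def2-SVP in the gas phase goes with the more positive charge on C1 at the transition state, in the other one with the less positive.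

B: Now the reaction energies.

A: The calculation arrives at a reaction energy for the tert-butyl member of -17.3 kcal/mol in electronic energy between the separate, relaxed molecules of the two sides at ωB97M-V/def2-TZVP//B3LYP-D3(BJ)/def2-SVP in the gas phase. Next comes a reaction energy for the fluoro member of -19.4 kcal/mol in electronic energy between the separate, relaxed molecules of the two sides at ωB97M-V/def2-TZVP//B3LYP-D3(BJ)/def2-SVP in the gas phase. Then there is a reaction energy for the chloro member of -21.1 kcal/mol in electronic energy between the separate, relaxed molecules of the two sides at ωB97M-V/def2-TZVP//B3LYP-D3(BJ)/def2-SVP in the gas phase. Finally there is a reaction energy for the bromo member of -20.4 kcal/mol in electronic energy between the separate, relaxed molecules of the two sides at ωB97M-V/def2-TZVP//B3LYP-D3(BJ)/def2-SVP in the gas phase.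

B: Does the reaction energy go along with the barrier?

A: Among the four members, in every pair that differs in both, the lower barrier in electronic energy above the reactant at its lowest located minimum at ωB97M-V/def2-TZVP//B3LYP-D3(BJ)/def2-SVP in the gas phase goes with the higher reaction energy between the separate, relaxed molecules of the two sides; in one further pair the barrier differs though the reaction energy does not.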